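In `CO[C@H:5]1[C:3](=O)[CH:2]=[C:4]1c1cccc(F)c1`, C5 carries a methoxy group and one hydrogen and is the stereocentre of the molecule. Its neighbour C4 carries an aryl ring, a phenyl group with a fluorine atom at a meta position, and its other neighbour C3 carries the carbonyl oxygen. C2, with one hydrogen, closes the ring: it is joined to C3 by a single bond and to C4 by a double bond. The reactant is a ketone whose four-membered carbon ring holds one double bond, and its labelled structure is `CO[C@H:5]1[C:3](=O)[CH:2]=[C:4]1c1cccc(F)c1`. The whole change is written `CO[C@H:5]1[C:3](=O)[CH:2]=[C:4]1c1cccc(F)c1>>CO/[CH:5]=[C:4](\c1cccc(F)c1)[CH:2]=[C:3]=O`. C3-C5 breaks, and the four-membered ring opens to a chain of the same four carbon atoms, in the order C5, C4, C2, C3. In the same step C4-C5 rises to a double bond, C3-C2 rises to a double bond, and C2-C4 drops to a single bond. The product, `CO/[CH:5]=[C:4](/[CH:2]=[C:3]=O)c1cccc(F)c1`, is a ketene: C3 stands at one end of the chain, with double bonds to its oxygen and to C2. C2 keeps its hydrogen. The methoxy group remains on C5, which keeps its hydrogen and stands at the other end of the chain as a vinyl carbon. The fluorinated aryl ring remains on C4, an inner carbon of the chain. As drawn, the methoxy group and the aryl ring are cis across the double bond between C4 and C5. The stereocentre of the reactant is gone, and the double bond at C5 is the new stereogenic unit. Reactant and product are isomers. For this reaction's class there is a card, counted over 45 reactions that we computed ourselves; as drawn, each is an electrocyclic ring opening of a cyclobutenone to a vinylketene, and each has a path that joins its two ends; all of them are computed here along the path that forms the new stereogenic double bond in the (Z) form, start from a cyclobutenone with a group at position 4, and have an aryl or hetaryl group as their varied group. At ωB97M-V/def2-TZVP//B3LYP-D3(BJ)/def2-SVP in the gas phase, all energies are electronic; a barrier counts from the minimum at the reactant end of the path. The card's median barrier is 26.0 kcal/mol, and eight of ten of its barriers lie between 21.7 kcal/mol and 32.7 kcal/mol. With each member left out in turn, the median of the others misses its barrier by 3.2 kcal/mol on the mean and comes within two kcal/mol for 42% of them. Left out in its turn, this reaction is given 26.0 kcal/mol. Calculated, the barrier is 25.5 kcal/mol. Against the card's middle eight tenths this barrier lies inside the span. At 0.5 kcal/mol too high, the estimate's miss is smaller than the card's mean error of 3.2 kcal/mol. At the saddle point, C3-C5: between 2.09 Å and 2.17 Å in eight of ten of the card's reactions, 2.13 Å by the card's estimate, 2.09 Å in the calculation. By how far its bonds have changed, this is a central transition state.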